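How far along its path does the saddle point of this step lie, and does that go with the rest of its class?

Let us begin with the groups as they are drawn, in the reaction `CC(=O)N(C)[C:6]1=[C:5](C(F)(F)F)[C@@H:2]2CC[C@H:1]1[C:9]2=[O:3]>>CC(=O)N(C)[C:6]1=[CH:1]CC[CH:2]=[C:5]1C(F)(F)F.[C-:9]#[O+:3]`. C9 is the ketone carbon. It is double-bonded to O3 and joined to C1 and C2, and it carries nothing else. C1 and C2 each carry one hydrogen and one methylene group, and those two methylene groups are bonded to each other. C6 is bonded to C1 and bears a nitrogen, and that nitrogen carries a methyl group and an acetyl group. C5 is bonded to C2 and bears a trifluoromethyl group. C5 and C6 are joined by a double bond. The carbon skeleton of the reactant is thus a six-membered ring bridged across by the ketone carbon. The two carbons that hold the bridge have different neighbours: one is bonded to the carbon bearing nitrogen, the other to the carbon bearing the trifluoromethyl group.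

The step drawn here, read from left to right, is a cheletropic loss of carbon monoxide from a cyclic ketone to a diene.

Now take the changes one at a time. Two bonds break, C2-C9 and C1-C9, and no new bond between separate atoms is drawn. C9 and O3 leave as carbon monoxide, `[C-:9]#[O+:3]`, and what stays behind is `CC(=O)N(C)[C:6]1=[CH:1]CC[CH:2]=[C:5]1C(F)(F)F`. In the same step C2-C5 rises to a double bond, and C6-C1 rises to a double bond. C5-C6 drops to a single bond. C9-O3 is drawn double in the ketone and triple in carbon monoxide.

Walk round the diene to check this. C1 is double-bonded to C6, C6 is single-bonded to C5, and C5 is double-bonded to C2. The nitrogen with its methyl and acetyl groups stays on C6, and the trifluoromethyl group stays on C5. C1 and C2 each keep their hydrogen, and the two methylene groups still link them. The diene is therefore a six-membered ring with its two substituents on the inner carbons of the diene. With the structures read, we can turn to the path that runs from the saddle point down to both ends.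

At B3LYP-D3(BJ)/def2-SVP in the gas phase: electronic energies, counted from the minimum at the reactant end of the path; a bond's progress is the share made of its change in Wiberg bond order between the path's two ends.

This step's barrier is 37.3 kcal/mol and its reaction energy +11.4 kcal/mol.

The saddle point in numbers: C2-C9 2.10 Å (bond order 0.39) and C1-C9 2.15 Å (bond order 0.36).

The 333 steps of its class, computed alike, have a median of 58% for how far the two breaking bonds have come at the saddle point, and eight of ten lie between 56% and 60%; here it is 59% on the mean: this step lies at the upper edge of that span, within a point of its end.

Cut in two at their median reaction energy, +28.4 kcal/mol, these steps stand so: the less uphill half has its saddle points at a median of 57%, the other half at 58%: within a point of each other: in this class the two halves do not part; this step is of the less uphill half.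

Three classes, computed alike and ordered by their median reaction energies, each with that median and, behind it, the median of how far the bonds have come at its saddle points: a 1,3-dipolar cycloaddition of a nitrile ylide to an alkyne, 46 steps: -91.5 kcal/mol, 16%; a Wolff rearrangement, 90 steps: -23.2 kcal/mol, 40%; this step's class, 333 steps: +28.4 kcal/mol, 58%.

A next step of this step's class has 2 points to allow for around the class's median: eight of ten or more of its steps keep within that. At the more reliable ωB97M-V/def2-TZVP the median reaction energy for the Wolff rearrangement would be about -33 kcal/mol in place of -23.2 kcal/mol.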